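A: Start from the bonds. In `C[C:9](=O)[NH:7][CH:1](C)[OH:6]` the hydroxyl oxygen O6 sits on C1, and N7 links C1 to the acetyl carbon C9. The products are `[H]/[N:7]=[CH:1]/C` and `C[C:9](=O)[OH:6]`. C9-O6 forms, N7-C9 breaks and C1-O6 breaks. C1-N7 rises to a double bond.

B: Then O6 moves from C1 to C9 with its hydrogen still attached, and N7 keeps its own hydrogen. Which atoms make up the reacting ring at the saddle point?

A: C1, O6, C9 and N7, a ring of four atoms at the transition state.

B: At which level were the structures found?

A: The saddle point and the minima on both sides were optimised at B3LYP-D3(BJ)/def2-SVP in the gas phase. Every other level is a single point on those structures.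

B: Then two things are open. What does the dispersion term do to the barrier? And what does the change to M06-2X/def2-TZVP do to it?

A: A convention before any number: energies are given in electronic energy at B3LYP-D3(BJ)/def2-SVP in the gas phase, unless something else is named, and a barrier is counted from the minimum at the reactant end of the path.

B: Good. The dispersion term, then.

A: At B3LYP-D3(BJ)/def2-SVP, in electronic energy, the D3(BJ) dispersion term moves the barrier, counted from the minimum at the reactant end of the path, by 0.3 kcal/mol, which counts as about the same.

B: And the other level?

A: Going from B3LYP-D3(BJ)/def2-SVP to M06-2X/def2-TZVP//B3LYP-D3(BJ)/def2-SVP, in electronic energy in the gas phase, raises the barrier, counted from the minimum at the reactant end of the path, by 4.3 kcal/mol.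

B: How high are the barriers themselves, in that order of levels?

A: For this four-membered saddle point, keeping the structures of the saddle point and of the minima on both sides as B3LYP-D3(BJ)/def2-SVP gave them, the barrier in electronic energy above the minimum at the reactant end of the path in the gas phase is 61.8 kcal/mol at B3LYP-D3(BJ)/def2-SVP, 62.1 kcal/mol at B3LYP/def2-SVP and 66.1 kcal/mol at M06-2X/def2-TZVP.

B: What about the reaction energies for amide to imine plus acid?

A: At the level of the geometry the calculation finds a reaction energy of 12.3 kcal/mol in electronic energy between the minima at the two ends of the path at B3LYP-D3(BJ)/def2-SVP in the gas phase.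

B: With the dispersion term left out?

A: That single point yields a reaction energy of 10.9 kcal/mol in electronic energy between the minima at the two ends of the path at B3LYP/def2-SVP//B3LYP-D3(BJ)/def2-SVP in the gas phase.

B: And the remaining level?

A: There the two ends of the path are separated by a reaction energy of 12.1 kcal/mol in electronic energy between the minima at the two ends of the path at M06-2X/def2-TZVP//B3LYP-D3(BJ)/def2-SVP in the gas phase.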